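Reactant end of the path, all bonds still as drawn. The whole step, with labels on the reacting atoms: `CN(N)[C:9](=[O:8])[N:2](N)[N:6](C)[CH3:7]>>CN(N)/[C:9]([OH:8])=[N:2]\N.C[N:6]=[CH2:7]`.

Reading the left side: C9 is a carbonyl carbon, double-bonded to O8. It is also bonded to N2 and to a further nitrogen that carries a methyl group and an amino group. N2 carries an amino group of its own and is bonded to N6. N6 carries two methyl groups, and one of them is C7, with H7 among its hydrogens.

Reading the right side: two molecules. One holds C9, O8 and N2, with the former H7 now on O8 and a double bond between C9 and N2. The other holds N6 and C7, joined by a double bond, with a methyl group on N6.

The count of changes: one bond forms and two break. O8-H7 forms. C7-H7 breaks and N2-N6 breaks. C7-N6 rises to a double bond, N2-C9 rises to a double bond, and C9-O8 drops to a single bond. All of this runs through O8, C9, N2, N6, C7 and H7, and at the transition state the reacting atoms form a ring of six atoms.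

In these notes, energies are given in electronic energy at B3LYP-D3(BJ)/def2-SVP in the gas phase, unless something else is named, and a barrier is counted from the minimum at the reactant end of the path. Throughout, the bond orders are of Wiberg's kind, in the IAO basis and the charges are IAO charges.

How many stages does the path have? The path runs in one stage.

Three bonds to watch along it: O8-H7, C7-H7 and N2-N6. 25% into the stretch of the path in which the bonds change, the electronic energy at B3LYP-D3(BJ)/def2-SVP in the gas phase stands at 38.0 kcal/mol above the minimum at the reactant end of the path; O8-H7 is 1.92 Å long (bond order 0.04), C7-H7 is 1.10 Å long (0.90), N2-N6 is 1.81 Å long (0.69).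

Where along the stretch does the transition state lie? The transition state comes at 72% of the stretch of the path in which the bonds change, and judged by how far the bond changes have come, the transition state is central.

How high is that saddle point? The calculation gives a barrier of 51.5 kcal/mol in electronic energy above the minimum at the reactant end of the path at B3LYP-D3(BJ)/def2-SVP in the gas phase. Beside it stands a barrier of 59.4 kcal/mol in electronic energy above the minimum at the reactant end of the path at ωB97M-V/def2-TZVP//B3LYP-D3(BJ)/def2-SVP in the gas phase.

At the transition state, which of N2-N6, C7-H7 and O8-H7 has moved on the most? At the transition state, N2-N6 is further along than O8-H7, and at the transition state, N2-N6 is further along than C7-H7. C7-H7 and O8-H7 are about equally far along at the transition state.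

Next stop: the atoms around H7, and N2 with N6. 74% into the stretch of the path in which the bonds change, the electronic energy at B3LYP-D3(BJ)/def2-SVP in the gas phase stands at 51.4 kcal/mol above the minimum at the reactant end of the path; O8-H7 is 1.33 Å long (bond order 0.35), C7-H7 is 1.28 Å long (0.52), N2-N6 is 2.28 Å long (0.27).

At 74% of that stretch the path is not yet at its end: the energy there lies 36.6 kcal/mol above the minimum at the product end of the path. For the step as drawn, the calculation finds a reaction energy in electronic energy between the minima at the two ends of the path at B3LYP-D3(BJ)/def2-SVP in the gas phase that comes to 14.8 kcal/mol.

Do the three bonds change together along the path, or one after the other? Along the path N2-N6 changes before O8-H7, and along the path C7-H7 lags behind N2-N6. Per bond, N2-N6 reaches half of its change at 51% of the stretch of the path in which the bonds change. O8-H7 reaches half of its change at 75% of that stretch, and C7-H7 reaches half of its change at 75% of that stretch.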